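`CC/[C:6]([CH3:5])=[CH:8]/[CH:2]=[O:1]`

What does swapping the ethyl group on C6 for a 3-(trifluoromethyl)phenyl group do to this hydrogen shift?

Let us begin with the drawing, before any energy. The ethyl member is drawn as `CC/[C:6]([CH3:5])=[CH:8]/[CH:2]=[O:1]>>CC[C:6](=[CH2:5])/[CH:8]=[CH:2]\[OH:1]`. In the reactant, C6 carries the ethyl group and the methyl carbon C5, which holds H5, and C6 is double-bonded to C8. C8 is joined to C2, and C2 is double-bonded to O1. The other member, `[CH3:5]/[C:6](=[CH:8]\[CH:2]=[O:1])c1cccc(C(F)(F)F)c1`, is drawn the same way, with the 3-(trifluoromethyl)phenyl group on C6 in place of the ethyl group.

Now follow H5. The H5-C5 bond breaks and the H5-O1 bond forms. Along the chain, C5-C6 rises to a double bond and C6-C8 drops to a single bond, while C8-C2 rises to a double bond and C2-O1 drops to a single bond. The group we change stands on C6, next to C5, the atom that loses H5.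

What might a group in that position do to the barrier? The forecaster pictured carbanion-like density spread along the carbon chain at the transition state. A group on C6 that could accept density should then stabilize the transition state relative to the reactant. The forecaster reasoned that the ring would spread this density (a mistake, since resonance puts such density on C5, C8 and O1, not on C6 or a ring there) and that the trifluoromethyl group would make the ring a better acceptor. It judged that the ethyl group would offer none of this. The forecaster expected the 3-(trifluoromethyl)phenyl member to have the lower barrier, and it guessed a size for the gap.

The level is ωB97M-V/def2-TZVP//B3LYP-D3(BJ)/def2-SVP in the gas phase and the energies are given in electronic energy, unless something else is named; a barrier is counted from the reactant at its lowest located minimum. Take the order of the two members. The blind forecast that the 3-(trifluoromethyl)phenyl member would have the lower barrier holds: the barrier in electronic energy above the reactant at its lowest located minimum at ωB97M-V/def2-TZVP//B3LYP-D3(BJ)/def2-SVP in the gas phase for the ethyl member, 30.2 kcal/mol, is higher than that for the 3-(trifluoromethyl)phenyl member, 28.1 kcal/mol. Written as a difference, the barrier in electronic energy above the reactant at its lowest located minimum at ωB97M-V/def2-TZVP//B3LYP-D3(BJ)/def2-SVP in the gas phase of the 3-(trifluoromethyl)phenyl member lies 2.1 kcal/mol below that of the ethyl member. As for the size of that gap, the blind forecast of 2.0 kcal/mol for the gap by which the 3-(trifluoromethyl)phenyl member would lie below the other, both barriers taken in electronic energy above the reactant at its lowest located minimum at ωB97M-V/def2-TZVP//B3LYP-D3(BJ)/def2-SVP in the gas phase, came out 0.1 kcal/mol too small, which counts as a hit.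

Now the two transition states. Charges are IAO charges and bond orders are Wiberg bond orders in the IAO basis, at B3LYP-D3(BJ)/def2-SVP. The bonds to ask about are the two that hold H5, the one to C5 beside the changed group and the one to O1 at the far end of the chain. In the calculation, at the transition state of the ethyl member, H5-C5 and H5-O1 are about equally far along, and H5-C5 and H5-O1 are about equally far along at the transition state of the 3-(trifluoromethyl)phenyl member. Along the path, the transition state is central in both members. Set side by side, the two members are about the same in the mean share of their change in bond order that the two forming and breaking bonds have made, the charge on H5, the charge on C5, the charge on O1 and the synchronicity, all at the transition state.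

The step ends at the products `C=C(/C=C\O)CC` and `C=C(/C=C\O)c1cccc(C(F)(F)F)c1`, and the reaction energy in electronic energy between the reactant and the product, each at its lowest located minimum at ωB97M-V/def2-TZVP//B3LYP-D3(BJ)/def2-SVP in the gas phase for the ethyl member, 9.3 kcal/mol, is higher than that for the 3-(trifluoromethyl)phenyl member, 7.6 kcal/mol. For the level that produced the geometries, the barrier in electronic energy above the reactant at its lowest located minimum at B3LYP-D3(BJ)/def2-SVP in the gas phase for the 3-(trifluoromethyl)phenyl member, 26.2 kcal/mol, is lower than that for the ethyl member, 27.8 kcal/mol.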